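In `C[C:1](C)=[C:3]=O.CC(C)[C:6](C)=[C:7]=O>>CC(C)[C@:6]1(C)[C:3](=O)[C:1](C)(C)[C:7]1=O`, which bonds have to be made, which have to change, and how high is the barrier?

The step drawn here, read from left to right, is a [2+2] cycloaddition of two ketenes to a cyclobutane-1,3-dione.

Two bonds have to be made: C1-C7 and C3-C6. Two existing bonds change as well: C1-C3 drops to a single bond, and C6-C7 drops to a single bond. Nothing breaks outright as the step is drawn.

Now take each molecule in turn and place those labels on it. In the ketene with two methyl groups, three atoms form a chain joined by two double bonds: C1, then C3, then an oxygen. C1 is the end carbon of this chain and bears both methyl groups. C3 is the middle carbon and is bonded to C1 and the oxygen alone.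

The second ketene has the same kind of chain: C6, then C7, then an oxygen. Here the end carbon, C6, bears a methyl group and an isopropyl group. The middle carbon, C7, is bonded to C6 and its oxygen alone. None of the four reacting carbons carries a hydrogen.

Each new bond joins the end carbon of one ketene to the middle carbon of the other: C1-C7 links the dimethyl-substituted carbon to the carbonyl carbon of the second molecule, and C3-C6 links the carbonyl carbon of the first molecule to the carbon bearing the isopropyl group. No bond to a methyl group or to the isopropyl group changes, and the carbon-oxygen double bonds at C3 and C7 are drawn on both sides of the arrow.

What is new in the product is a four-membered carbon ring, in which C3 and C7 stand across from each other as ketone carbons, and C1 and C6 stand across from each other as fully substituted ring carbons.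

Both barriers count from the separated molecules, at B3LYP-D3(BJ)/def2-SVP in the gas phase, with geometries and harmonic frequencies of that level; in this class two molecules meet at the saddle point. Added here is the change in zero-point energy, the energy that a molecule's vibrations keep even at absolute zero. The barrier goes from 15.5 kcal/mol in electronic energy to 16.8 kcal/mol with zero-point energy: by +1.3 kcal/mol. 99 reactions of the class are counted: their median correction is +1.2 kcal/mol, and four of five run from +0.7 kcal/mol to +1.7 kcal/mol. Adding 1.2 kcal/mol to the electronic barrier of each of these reactions gave the one with zero-point energy to within 0.5 kcal/mol in at least four cases in five: the margin to keep. Here: 16.7 kcal/mol by the sum, 16.8 kcal/mol by the calculation: 0.1 kcal/mol apart, inside the margin.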